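The bonds at issue are read from `C[C:5]#[N+:2][N-:3][C:8](c1cccc(Cl)c1)=[CH2:7]>>C[C:5]1=[N:2][N:3]=[C:8](c2cccc(Cl)c2)[CH2:7]1`: C5-C7 has to be made, and the drawn bonds that have to be rewritten are C5-N2, C8-C7 and N3-C8. The step drawn here, read from left to right, is a 1,5-electrocyclisation of an N-vinyl nitrile imine.

In the reactant the five atoms concerned form an open chain running from C5 through N2, N3 and C8 to C7. C5 is the carbon of the nitrile imine unit; it carries a methyl group and is drawn triply bonded to N2. N2 bears a formal positive charge and N3 a formal negative charge, and neither nitrogen carries a substituent or a hydrogen. N3 is singly bonded to N2 and to C8. C8 is the substituted vinyl carbon: it bears a phenyl ring with chlorine at the meta position, and it is drawn doubly bonded to C7. C7 is a terminal methylene carbon with two hydrogens.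

The product is an isomer of the reactant. Its new bond, C5-C7, joins the two ends of the chain, and a five-membered ring closes, made up of C5, N2, N3, C8 and C7. Across the step C8-C7 drops to a single bond and N3-C8 rises to a double bond. C5-N2, triple in the reactant, is drawn double in the product. N3-N2 is drawn single in both structures. C7 remains a methylene, now placed in the ring between C5 and C8, and its two hydrogens stay on it. No hydrogen moves and no atom leaves: the drawings show one new link and no link lost outright. The methyl group stays on C5 and the aryl ring on C8: each of these two ring carbons carries one substituent, with C5 doubly bonded to N2 and C8 doubly bonded to N3. The aryl ring itself is drawn unchanged on both sides, with its chlorine in the same position. The two formal charges of the reactant are gone from the drawing of the product, which is a neutral ring.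

How far a bond has come means the share that it has made of its change in Wiberg bond order between the path's two ends; energies are electronic, at B3LYP-D3(BJ)/def2-SVP, in the gas phase, counted from the minimum at the reactant end of the path. 17.2 kcal/mol is the barrier, -41.1 kcal/mol the reaction energy. The saddle point in numbers: C5-C7 2.41 Å (bond order 0.32). There the forming bond has come 26% of its way; in its class, 104 steps computed alike, the median is 26% and eight of ten lie between 25% and 28%: this step lies at that median. Halved at the median of their reaction energies, -39.9 kcal/mol, these steps show a median of 26% at the saddle points of the more downhill half and of 27% in the other half: within a point of each other: in this class the two halves do not part; this step is of the more downhill half. Three classes computed alike, in the order of their median reaction energies, each with that median and with the median of how far the bonds have come at its saddle points: this step's own class, 104 steps: -39.9 kcal/mol, 26%; 2,132 steps of the kind a Claisen-type [3,3]-sigmatropic rearrangement of an allyl vinyl or allyl aryl ether, sulfide or amine: -16.3 kcal/mol, 44%; 72 steps of the kind a [2,3]-sigmatropic rearrangement of a propargylic sulfenate to an allenyl sulfoxide: +4.1 kcal/mol, 50%. A next step of this step's class has 2 points to allow for around the class's median: eight of ten or more of its steps keep within that. On the same geometries the more reliable ωB97M-V/def2-TZVP gives this step a reaction energy of -51.4 kcal/mol. At ωB97M-V/def2-TZVP the median reaction energy for this step's class would be about -51 kcal/mol in place of -39.9 kcal/mol. At ωB97M-V/def2-TZVP the median reaction energy for the [2,3]-sigmatropic rearrangement of a propargylic sulfenate to an allenyl sulfoxide would be about -4 kcal/mol in place of +4.1 kcal/mol, so over half of the steps counted for it are downhill, not uphill.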